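Which groups sit on or next to the reacting atoms can be read from the drawing of the step: `C[C:3]1=[C:5](c2ccc(F)cc2)[CH2:7][C:1](=O)[O:4][CH2:9]1>>C[C:3]([C:5](c1ccc(F)cc1)=[CH2:7])=[CH2:9].O=[C:1]=[O:4]`. As drawn, from left to right, this step is a retro-hetero-Diels-Alder loss of carbon dioxide from a 3,6-dihydro-2-pyranone to a diene. The reactant `C[C:3]1=[C:5](c2ccc(F)cc2)[CH2:7][C:1](=O)[O:4][CH2:9]1` is a single molecule, a six-membered ring built from C1, O4, C9, C3, C5 and C7. C1 is the carbonyl carbon of a cyclic ester: it carries an exocyclic oxygen by a double bond and is joined to the ring oxygen O4 and to the methylene carbon C7. O4 links C1 to another methylene carbon, C9. C9 is joined to C3, which carries a methyl group. C7 is joined to C5, which carries a phenyl ring with fluorine in the para position. C3 and C5 are the ends of the ring's carbon-carbon double bond, and neither of them bears a hydrogen. The product side holds two molecules. One is the diene `[CH2:9]=[C:3](C)[C:5](=[CH2:7])c1ccc(F)cc1`, in which C7 and C9 are the terminal methylene carbons and C3 and C5 are the inner carbons. The other is carbon dioxide, `O=[C:1]=[O:4]`, in which C1 stands between O4 and its carbonyl oxygen. Two bonds break, C7-C1 and C9-O4. The drawing shows no bond between atoms that are unbonded in the reactant. C7-C5 rises to a double bond, and C3-C9 rises to a double bond. O4-C1 rises to a double bond as well. C5-C3 drops to a single bond. One set of geometries, optimised at B3LYP-D3(BJ)/def2-SVP, serves both levels; each reaction energy is taken between the separate, relaxed molecules of the two sides; electronic energies in the gas phase are used throughout. The reaction energy of this step is 4.2 kcal/mol at B3LYP-D3(BJ)/def2-SVP, -2.4 kcal/mol at B3LYP-D3(BJ)/def2-TZVP: a shift of -6.6 kcal/mol; the reaction energy's sign turns between the two levels. For this class (492 counted steps), the same change of level shifts the reaction energy by -6.4 kcal/mol in the median, by -7.1 kcal/mol to -5.9 kcal/mol in eight of ten; this step is among those counted and lies inside that span. On a further step of the class, the class's rule gives its reaction energy at B3LYP-D3(BJ)/def2-TZVP as the one at B3LYP-D3(BJ)/def2-SVP less 6.4 kcal/mol, usually to within 0.7 kcal/mol, as far as that span reaches from the median; it is the shift's spread that the margin measures: how near either level comes to the true value is another matter. On this step: 4.2 kcal/mol less 6.4 kcal/mol gives -2.2 kcal/mol; the value computed at B3LYP-D3(BJ)/def2-TZVP is -2.4 kcal/mol, 0.2 kcal/mol away, inside the margin.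

How often such an estimate holds was counted on some computed cases of the class; for further cases it may hold less often.

On the same geometries ωB97M-V/def2-TZVP gives this step a reaction energy of +2.8 kcal/mol. Whether the step is uphill or downhill therefore depends on the level.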